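The forecaster saw the two structures, the bonds that change, the level and the medium, and it saw no number of the calculation. What can be read from the drawing alone? Partner A is `O=[C:7]=[CH:1]C(F)(F)F`, which bears C1 and C7, and partner B is `CC(C)[CH:2]=[O:6]`, which bears C2 and O6. C1 bears the trifluoromethyl group and is double-bonded to C7, the central carbon of the ketene. C2 is the aldehyde carbon, bears the isopropyl group and is double-bonded to O6. Two bonds form, C1-C2 and C7-O6, while C1-C7 and C2-O6 each drop to a single bond. The product holds a four-membered lactone ring.

What could be inferred from that much? The forecaster reasoned that C7 should be the electrophilic site and that the trifluoromethyl group would make it hungrier still. O6 was thought to be the natural donor, so C7-O6 should be well developed at the transition state. The forecaster expected C1-C2 to be still long there, because the two substituted carbons would approach each other reluctantly. For the barrier, the forecaster reasoned that the weak nucleophilicity of the aldehyde would cost energy, that the trifluoromethyl group should help and that the isopropyl group would add a mild cost. The forecaster concluded that the transition state would be central, with one forming bond expected to stand far on and the other to be only beginning.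

What has to be known now? Is the structure between the two sides a genuine saddle point? The optimised geometry has a single imaginary frequency of 391i cm-1. Where, then, does the carbon-carbon contact stand? The calculation has a C1-C2 distance of 2.33 Å at the transition state. The forecast of 2.30 Å for C1-C2 is 0.03 Å shorter than the calculated value and counts as a hit. And the carbon-oxygen contact? This structure has a C7-O6 distance of 1.68 Å. The forecast of 1.80 Å for C7-O6 is 0.12 Å longer than the calculated value and counts as a hit. What scale do these distances need? The finished ring has a C1-C2 distance of 1.54 Å at the product end of the path and a C7-O6 distance of 1.36 Å.

Distances alone give only part of the answer, and the next measure needs a definition: charges are IAO charges and bond orders are Wiberg bond orders in the IAO basis, at B3LYP-D3(BJ)/def2-SVP. How far have the forming bonds come? The saddle point carries a C1-C2 bond order of 0.30 at the transition state and a C7-O6 bond order of 0.54. The old double bonds stand at a C1-C7 bond order of 1.32 and a C2-O6 bond order of 1.40. As a share of the whole change, C1-C2 stands at 31% of its change in bond order, and C7-O6 stands at 50% of its change in bond order. On average the two forming bonds stand at 41% of their change in bond order. The blind forecast that the transition state would be central holds: the transition state is central.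

Which orbital pairing has the narrower gap? The gap from the HOMO of partner A to the LUMO of partner B at B3LYP-D3(BJ)/def2-SVP, 6.9 eV, is larger than the gap from the HOMO of partner B to the LUMO of partner A at B3LYP-D3(BJ)/def2-SVP, 5.0 eV. Has charge crossed between the molecules? Partner A has taken up 0.14 e of charge at the transition state, and partner B has given up 0.14 e of charge at the transition state.

That leaves the energies, and they need their terms stated. The level is ωB97M-V/def2-TZVP//B3LYP-D3(BJ)/def2-SVP in the gas phase and the energies are given in electronic energy, unless something else is named; a barrier is counted from the separated molecules. Is the ring worth forming at all? The calculation arrives at a reaction energy in electronic energy between the separate, relaxed molecules of the two sides at ωB97M-V/def2-TZVP//B3LYP-D3(BJ)/def2-SVP in the gas phase that comes to -33.8 kcal/mol. What does bending the molecules into their saddle-point shapes cost? The electronic distortion energy of partner A at B3LYP-D3(BJ)/def2-SVP in the gas phase, 24.0 kcal/mol, is larger than that of partner B, 6.0 kcal/mol. Against this stands an electronic interaction energy of -12.5 kcal/mol between the two distorted partners at the transition state at B3LYP-D3(BJ)/def2-SVP in the gas phase. How high is the climb, then? One answer is a barrier in electronic energy above the separated molecules at B3LYP-D3(BJ)/def2-SVP in the gas phase that comes to 17.4 kcal/mol. The answer to test is a barrier in electronic energy above the separated molecules at ωB97M-V/def2-TZVP//B3LYP-D3(BJ)/def2-SVP in the gas phase that comes to 21.3 kcal/mol. The blind forecast of 24.0 kcal/mol for the barrier in electronic energy above the separated molecules at ωB97M-V/def2-TZVP//B3LYP-D3(BJ)/def2-SVP in the gas phase lies 2.7 kcal/mol over the calculated value.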